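`Br[C:3]([CH:2]=[CH2:4])=[CH2:6].Brc1ccc(C[CH:5]=[O:7])cc1`

We begin with the ring of atoms in which the bonds change: C3, C2, C4, O7, C5 and C6, six reacting atoms drawn from a diene and an aldehyde. Let us put the bromo member on the board as a whole: `Br[C:3]([CH:2]=[CH2:4])=[CH2:6].Brc1ccc(C[CH:5]=[O:7])cc1>>Brc1ccc(C[C@H:5]2[CH2:6][C:3](Br)=[CH:2][CH2:4][O:7]2)cc1`. Two bonds form, C6-C5 and C4-O7, and they join the two molecules at both ends. Around the ring, C6-C3 drops to a single bond, C2-C4 drops to a single bond, C5-O7 drops to a single bond, and C3-C2 rises to a double bond. The product of this member, `Br[C:3]1=[CH:2][CH2:4][O:7][C@@H:5](Cc2ccc(Br)cc2)[CH2:6]1`, holds a six-membered ring with one oxygen in it, and its ring double bond now lies between C3 and C2.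

The aldehyde `[O:7]=[CH:5]Cc1ccc(Br)cc1` is common to all four members. Its carbonyl carbon, C5, carries a methylene group linked to a bromophenyl ring. What varies is the group on C3, an inner carbon of the diene. This group stands directly on a ring atom, bonded to C2 and C6 through that atom, and it lies outside the ring. In `[CH2:4]=[CH:2][C:3](=[CH2:6])Br` the atom on C3 is bromine, and this member stands alone in our drawing. The other three attach through carbon: `C=CC(=C)C=O` has the formyl group, `C=CC(=C)C` the methyl group and `C=CC(=C)C(F)(F)F` the trifluoromethyl group. That carbon bears oxygen and hydrogen in the formyl group, three hydrogens in the methyl group, and three fluorines in the trifluoromethyl group.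

How high is the climb to the saddle point, and how does it vary with the group on C3? Here the level is ωB97M-V/def2-TZVP//B3LYP-D3(BJ)/def2-SVP in the gas phase, energies are told in electronic energy and a barrier is measured from the separated molecules, save where something else is named. The members are compared by their exo transition states, and the endo ones are left out. We write the four climbs on the board, in rising order of the barrier in electronic energy above the separated molecules at ωB97M-V/def2-TZVP//B3LYP-D3(BJ)/def2-SVP in the gas phase: the formyl member, 23.0 kcal/mol, and the bromo member, 23.1 kcal/mol, and the methyl member, 23.6 kcal/mol, and the trifluoromethyl member, 23.6 kcal/mol, about the same. Across the four dienes we have a range of 0.6 kcal/mol between the lowest and the highest value of the barrier in electronic energy above the separated molecules at ωB97M-V/def2-TZVP//B3LYP-D3(BJ)/def2-SVP in the gas phase in the series.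

Which other quantity changes from member to member beside the barrier? Let us take one at a time, and begin with the reaction energy. In rising order of the reaction energy in electronic energy between the separate, relaxed molecules of the two sides at ωB97M-V/def2-TZVP//B3LYP-D3(BJ)/def2-SVP in the gas phase: the formyl member, -33.1 kcal/mol, and the trifluoromethyl member, -32.2 kcal/mol, about the same; the bromo member, -30.3 kcal/mol, and the methyl member, -29.5 kcal/mol, about the same.

Now we go to the saddle point itself. How long are the two forming bonds there? The calculation finds C6-C5 at 2.03 Å and C4-O7 at 2.07 Å at the transition state of the bromo member, and for the next diene C6-C5 at 2.06 Å and C4-O7 at 2.06 Å at the transition state of the formyl member. The remaining two have C6-C5 at 2.02 Å and C4-O7 at 2.10 Å at the transition state of the methyl member and C6-C5 at 2.07 Å and C4-O7 at 2.04 Å at the transition state of the trifluoromethyl member.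

How far has the bonding come at that point? We need a scale for this, and bond orders are Wiberg bond orders in the IAO basis, at B3LYP-D3(BJ)/def2-SVP. The transition state is central in all four members. The two forming bonds have made 41% of their change in bond order on average at the transition state of the bromo member, and the two forming bonds have made 40% of their change in bond order on average at the transition state of the formyl member. The two forming bonds have made 40% of their change in bond order on average at the transition state of the methyl member, and the two forming bonds have made 40% of their change in bond order on average at the transition state of the trifluoromethyl member.

How evenly do the two bonds change? On the board we note a synchronicity of 0.82 at the transition state of the bromo member and a synchronicity of 0.86 at the transition state of the formyl member. Beside them we write a synchronicity of 0.80 at the transition state of the methyl member and a synchronicity of 0.89 at the transition state of the trifluoromethyl member.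

Let us end at the methyl member and look at its two new bonds one by one. C6-C5 stands at 48% of its change in bond order at the transition state of the methyl member, and C4-O7 stands at 32% of its change in bond order. At the transition state of the methyl member, C6-C5 is further along than C4-O7.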